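In `FC(F)(F)[C:1]#[CH:4].C[B:2](C)[Br:7]>>C[B:2](C)/[C:1](C(F)(F)F)=[CH:4]\[Br:7]`, two bonds have to be made, C1-B2 and C4-Br7, and one has to be broken, B2-Br7. The step drawn here, read from left to right, is a haloboration of an alkyne, boron and the halogen adding to one side over four centres. As drawn, C1 carries the trifluoromethyl group and C4 carries a hydrogen, while B2 keeps both of its methyl groups on the two sides of the arrow. C1-C4 is drawn as a triple bond on the left and as a double bond on the right. Br7 thus leaves B2 for C4, and B2 takes C1 as its new partner.

The saddle point of this step and the minima on both sides were optimised once, at B3LYP-D3(BJ)/def2-SVP. Every other level in this discussion is a single point on those structures, and none of those levels has an optimised saddle point of its own. How high does the saddle point lie above the separated molecules, what reaction energy belongs to the step, and how far do these numbers differ from one level to the next? Here the level is B3LYP-D3(BJ)/def2-SVP in the gas phase, energies are told in electronic energy and a barrier is measured from the separated molecules, save where something else is named.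

For the barrier, the calculation finds a barrier of 12.5 kcal/mol in electronic energy above the separated molecules at B3LYP-D3(BJ)/def2-SVP in the gas phase. Across the whole step it has a -26.3 kcal/mol reaction energy in electronic energy between the separate, relaxed molecules of the two sides at B3LYP-D3(BJ)/def2-SVP in the gas phase.

The basis set is the first thing to vary. The next level shares its functional with the geometry's own level and differs in the basis set. What barrier belongs to it? On those geometries the computed result is a barrier of 16.4 kcal/mol in electronic energy above the separated molecules at B3LYP-D3(BJ)/def2-TZVP//B3LYP-D3(BJ)/def2-SVP in the gas phase. For the step as a whole there is a -21.6 kcal/mol reaction energy in electronic energy between the separate, relaxed molecules of the two sides at B3LYP-D3(BJ)/def2-TZVP//B3LYP-D3(BJ)/def2-SVP in the gas phase. In electronic energy in the gas phase, the change from B3LYP-D3(BJ)/def2-SVP to B3LYP-D3(BJ)/def2-TZVP//B3LYP-D3(BJ)/def2-SVP raises the barrier, counted from the separated molecules, by 3.9 kcal/mol.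

Two further levels come next. Neither name carries a dispersion term, and the two differ from each other in the basis set. The first of them brings a barrier of 20.0 kcal/mol in electronic energy above the separated molecules at B3LYP/def2-SVP//B3LYP-D3(BJ)/def2-SVP in the gas phase. Its figure for the whole step is a -20.2 kcal/mol reaction energy in electronic energy between the separate, relaxed molecules of the two sides at B3LYP/def2-SVP//B3LYP-D3(BJ)/def2-SVP in the gas phase. In electronic energy in the gas phase, the change from B3LYP-D3(BJ)/def2-SVP to B3LYP/def2-SVP//B3LYP-D3(BJ)/def2-SVP raises the barrier, counted from the separated molecules, by 7.5 kcal/mol. The second of them brings a barrier of 18.4 kcal/mol in electronic energy above the separated molecules at B3LYP/6-31G(d)//B3LYP-D3(BJ)/def2-SVP in the gas phase. Beside it stands a -20.5 kcal/mol reaction energy in electronic energy between the separate, relaxed molecules of the two sides at B3LYP/6-31G(d)//B3LYP-D3(BJ)/def2-SVP in the gas phase. In electronic energy in the gas phase, the change from B3LYP-D3(BJ)/def2-SVP to B3LYP/6-31G(d)//B3LYP-D3(BJ)/def2-SVP raises the barrier, counted from the separated molecules, by 5.9 kcal/mol.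

Two levels with other functionals remain, each with its own basis set. What do they give? The former has a barrier of 12.7 kcal/mol in electronic energy above the separated molecules at M06-2X/6-31G(d)//B3LYP-D3(BJ)/def2-SVP in the gas phase. For the whole step it has a -24.3 kcal/mol reaction energy in electronic energy between the separate, relaxed molecules of the two sides at M06-2X/6-31G(d)//B3LYP-D3(BJ)/def2-SVP in the gas phase. In electronic energy in the gas phase, the change from B3LYP-D3(BJ)/def2-SVP to M06-2X/6-31G(d)//B3LYP-D3(BJ)/def2-SVP moves the barrier, counted from the separated molecules, by 0.2 kcal/mol: the two values count as about the same. The latter has a barrier of 12.6 kcal/mol in electronic energy above the separated molecules at PBE0-D3(BJ)/def2-TZVP//B3LYP-D3(BJ)/def2-SVP in the gas phase. Its value for the whole step is a -25.5 kcal/mol reaction energy in electronic energy between the separate, relaxed molecules of the two sides at PBE0-D3(BJ)/def2-TZVP//B3LYP-D3(BJ)/def2-SVP in the gas phase. In electronic energy in the gas phase, the change from B3LYP-D3(BJ)/def2-SVP to PBE0-D3(BJ)/def2-TZVP//B3LYP-D3(BJ)/def2-SVP moves the barrier, counted from the separated molecules, by 0.1 kcal/mol: the two values count as about the same.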